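`C/[N:4]=[N+:1](\C)[N-:3]C(=O)C(F)(F)F.Cl[C:9]#[CH:8]>>C[N:4]1[N:1](C)[N:3](C(=O)C(F)(F)F)[C:9](Cl)=[CH:8]1`

`CCOC(=O)[N-:3]/[N+:1](C)=[N:4]/C.Cl[C:9]#[CH:8]>>CCOC(=O)[N:3]1[N:1](C)[N:4](C)[CH:8]=[C:9]1Cl`

Read from left to right, both reactions drawn here are of one class: each is a 1,3-dipolar cycloaddition of an azimine to an alkyne.

Both members share the same alkyne, chloroacetylene, with hydrogen on C8 and chlorine on C9, and the same chain of three nitrogens in the azimine: N4 carries a methyl group and a double bond to N1, N1 carries a methyl group and the positive charge, and N3 carries the negative charge. In both members two bonds form, N4-C8 and N3-C9, and the two ends of the nitrogen chain close onto the two alkyne carbons. No bond breaks outright as drawn. N4-N1 drops to a single bond, and C8-C9 turns from a triple bond into a double bond. The one group that is changed sits on N3: the trifluoroacetyl member has a trifluoroacetyl group there, and the ethoxycarbonyl member has an ethoxycarbonyl group. In each member the carbonyl carbon of that group is bonded directly to N3, so the change stands on an atom that gains a bond, at the end of the chain that joins C9. Each product is a neutral five-membered ring of N4, N1, N3, C9 and C8, with methyl groups on N4 and N1, chlorine on C9, hydrogen on C8, and the acyl group on N3.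

Each structure is the one optimised at B3LYP-D3(BJ)/def2-SVP, whatever the level of its energy; both members' barriers are counted from the separated molecules; all barriers here are electronic energies in the gas phase; at 1.0 kcal/mol or less a gap counts as too close to call.

At B3LYP/def2-SVP the barrier is 16.6 kcal/mol for the trifluoroacetyl member and 15.1 kcal/mol for the ethoxycarbonyl member; the gap is 1.5 kcal/mol, and the lower barrier is the ethoxycarbonyl member's.

The trifluoroacetyl member comes to a barrier of 8.3 kcal/mol at B3LYP-D3(BJ)/def2-SVP, the ethoxycarbonyl member to one of 6.5 kcal/mol; the gap is 1.8 kcal/mol, and the lower barrier is the ethoxycarbonyl member's.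

From B3LYP/def2-SVP to B3LYP-D3(BJ)/def2-SVP the trifluoroacetyl member's barrier moves by -8.3 kcal/mol and the ethoxycarbonyl member's by -8.6 kcal/mol; the gap, the ethoxycarbonyl member's barrier less the trifluoroacetyl member's, goes from -1.5 kcal/mol to -1.8 kcal/mol: a move of 0.3 kcal/mol.

For the 354 pairs counted in this class, which 297 reactions make up, a gap moves by 0.4 kcal/mol in the median where a barrier moves by 8.6 kcal/mol (sizes alone), and by 0.8 kcal/mol or less in eight pairs of ten; of the 214 pairs with a called gap at B3LYP/def2-SVP the order is the same at B3LYP-D3(BJ)/def2-SVP for 196, the other way round for 2 and too close to call for 16; this pair is one of those counted.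

If a further pair of this class is in question, the gap at B3LYP/def2-SVP stands for the gap at B3LYP-D3(BJ)/def2-SVP, give or take 0.8 kcal/mol in eight cases of ten; the barriers themselves move at least twice as far: 8.6 kcal/mol in the median against 0.4 kcal/mol; none of these numbers says how accurate either level is.

This pair's own move of the gap, 0.3 kcal/mol, lies within the 0.8 kcal/mol that covers eight cases of ten; the ethoxycarbonyl member has the lower barrier at B3LYP/def2-SVP and at B3LYP-D3(BJ)/def2-SVP alike: the order holds.

How often such an estimate holds was counted on some computed cases of the class; for further cases it may hold less often.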